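Look at the drawn reactant with me, `[H]/[N:2]=[CH:5]/[C:6](C)(O)[OH:7]`. C6 carries a methyl group and two hydroxyl groups, one of them the O7 hydroxyl. Its neighbour C5 carries one hydrogen and is double-bonded to N2, and N2 carries one hydrogen of its own. The carbon with the two oxygens stands right next to the carbon-nitrogen double bond. Now the other end of the step, `C[C:6]1(O)[NH:2][CH:5]1[OH:7]`. What do you see there? A three-membered ring of C6, N2 and C5. C6 has kept its methyl group and its other hydroxyl group, and O7 stands on C5 as a hydroxyl group.

Which bonds have to change? C6-N2 forms, C5-O7 forms, C6-O7 breaks, and C5-N2 drops to a single bond. At the saddle point of this step the reacting atoms form a ring of four atoms.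

Where do the geometries come from? The saddle point and the minima on both sides were optimised at B3LYP-D3(BJ)/def2-SVP in gas phase. Every other level here is a single point on those same geometries. That leaves you two open questions. How high is the barrier of this step? And how far does that number differ from level to level? Barriers are counted from the minimum at the reactant end of the path; unless something else is named they are given in electronic energy, in the gas phase, at B3LYP-D3(BJ)/def2-SVP.

Take the shifts before the barriers themselves. Begin with the dispersion term: at B3LYP-D3(BJ)/def2-SVP, in electronic energy, the D3(BJ) dispersion term moves the barrier, counted from the minimum at the reactant end of the path, by 0.1 kcal/mol, which counts as about the same. Now the next level in line. What does going there do? Going from B3LYP-D3(BJ)/def2-SVP to M06-2X/def2-TZVP//B3LYP-D3(BJ)/def2-SVP, in electronic energy in the gas phase, raises the barrier, counted from the minimum at the reactant end of the path, by 4.6 kcal/mol. And the remaining level? Going from B3LYP-D3(BJ)/def2-SVP to ωB97M-V/def2-TZVP//B3LYP-D3(BJ)/def2-SVP, in electronic energy in the gas phase, raises the barrier, counted from the minimum at the reactant end of the path, by 1.8 kcal/mol.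

What, then, is the height of the barrier at each level? The barrier in electronic energy above the minimum at the reactant end of the path in the gas phase, always with the saddle point and the minima on both sides as optimised at B3LYP-D3(BJ)/def2-SVP, comes to 67.3 kcal/mol at B3LYP-D3(BJ)/def2-SVP, 67.1 kcal/mol at B3LYP/def2-SVP, 71.9 kcal/mol at M06-2X/def2-TZVP and 69.0 kcal/mol at ωB97M-V/def2-TZVP.

Now the reaction energies, in the same order of levels. The two minima at the ends of this step give a reaction energy of 14.9 kcal/mol in electronic energy between the minima at the two ends of the path at B3LYP-D3(BJ)/def2-SVP in the gas phase. Next comes a reaction energy of 14.5 kcal/mol in electronic energy between the minima at the two ends of the path at B3LYP/def2-SVP//B3LYP-D3(BJ)/def2-SVP in the gas phase. Then you have a reaction energy of 12.7 kcal/mol in electronic energy between the minima at the two ends of the path at M06-2X/def2-TZVP//B3LYP-D3(BJ)/def2-SVP in the gas phase. The last of the four is a reaction energy of 14.7 kcal/mol in electronic energy between the minima at the two ends of the path at ωB97M-V/def2-TZVP//B3LYP-D3(BJ)/def2-SVP in the gas phase.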